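Look first at what sits on the reacting atoms. In `c1ccc([N+:6](=[CH2:5])[O-:7])cc1` the methylene carbon C5 is double-bonded to N6, which carries a phenyl ring and a formal positive charge, and O7 next to it carries the negative one. In `NC(=O)[CH:1]=[CH2:8]` C1 bears the primary amide group, while C8 is a plain methylene end. What has to happen? C5-C1 forms and O7-C8 forms, C5-N6 drops to a single bond, C1-C8 drops to a single bond, and you arrive at `NC(=O)[C@H:1]1[CH2:5][N:6](c2ccccc2)[O:7][CH2:8]1`. The ring as drawn has five members, with the amide group on the carbon between the two methylene groups. The transition state is exo, with the amide partner s-trans.

How high would you put the barrier from the structures alone? The forecaster reasoned, probably mistakenly, that joining the methylene carbon of the first partner to the amide-bearing carbon gives a poorer orbital pairing than the opposite orientation (the drawn orientation in fact matches the nucleophilic O7 with the electrophilic C8), and on that premise it reasoned that this should add to the barrier. The forecaster thought that the phenyl ring stabilises the starting material by conjugation, which should add to the barrier as well. For the reaction energy, the forecaster argued that trading pi bonds for two sigma bonds should release much energy, and it expected some of that to be given back through lost conjugation.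

Now you need a convention: barriers are counted from the separated molecules; unless something else is named they are given in electronic energy, in the gas phase, at ωB97M-V/def2-TZVP//B3LYP-D3(BJ)/def2-SVP. For the saddle point the calculation gives a barrier in electronic energy above the separated molecules at ωB97M-V/def2-TZVP//B3LYP-D3(BJ)/def2-SVP in the gas phase that comes to 6.5 kcal/mol. The blind forecast of 15.5 kcal/mol for the barrier in electronic energy above the separated molecules at ωB97M-V/def2-TZVP//B3LYP-D3(BJ)/def2-SVP in the gas phase came out 9.0 kcal/mol too high. On the energy of the whole step: the blind forecast of -30.0 kcal/mol for the reaction energy in electronic energy between the separate, relaxed molecules of the two sides at ωB97M-V/def2-TZVP//B3LYP-D3(BJ)/def2-SVP in the gas phase came out 8.8 kcal/mol too high.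

Is that the only barrier you can quote? Let us go through the kinds of energy. Zero-point energy is the vibrational energy that a molecule keeps even in its ground state. Including it, you get a barrier in electronic energy with zero-point energy above the separated molecules at ωB97M-V/def2-TZVP//B3LYP-D3(BJ)/def2-SVP in the gas phase that comes to 8.2 kcal/mol. The next kind is a barrier in enthalpy above the separated molecules at ωB97M-V/def2-TZVP//B3LYP-D3(BJ)/def2-SVP in the gas phase that comes to 7.6 kcal/mol. Then comes a barrier in free energy (harmonic, 1 atm) above the separated molecules at ωB97M-V/def2-TZVP//B3LYP-D3(BJ)/def2-SVP in the gas phase that comes to 20.8 kcal/mol. With the other treatment of low modes you find a barrier in free energy (low modes after Grimme, 1 atm) above the separated molecules at ωB97M-V/def2-TZVP//B3LYP-D3(BJ)/def2-SVP in the gas phase that comes to 21.8 kcal/mol. Changing the standard state of the harmonic value leaves a barrier in free energy (harmonic, 1 M) above the separated molecules at ωB97M-V/def2-TZVP//B3LYP-D3(BJ)/def2-SVP in the gas phase that comes to 18.9 kcal/mol.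

What do other levels say for the same geometries? Side by side, with the saddle point and the minima on both sides kept as optimised at B3LYP-D3(BJ)/def2-SVP, the barrier in electronic energy above the separated molecules in the gas phase comes to 1.3 kcal/mol at B3LYP-D3(BJ)/def2-SVP, 8.9 kcal/mol at B3LYP/6-31G(d), 3.4 kcal/mol at PBE0-D3(BJ)/def2-TZVP, 8.1 kcal/mol at ωB97X-D/def2-TZVP and 6.5 kcal/mol at ωB97M-V/def2-TZVP.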